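`CC(=O)O[C@H:5]1[S:7][CH:3]=[C:8]1C`

Right, structures first. The reactant is a four-membered ring holding one sulfur and three carbons. C5 carries the oxygen of an acetate ester, and it also carries one hydrogen, which makes C5 a stereocentre. C5 is bonded to S7 on one side and to C8 on the other. C8 carries a methyl group. C3 carries one hydrogen and is double-bonded to C8. S7 links C3 and C5. The acetyl part of the ester stands outside the ring, and none of its bonds changes as drawn.

Here is the step I have to run: `CC(=O)O[C@H:5]1[S:7][CH:3]=[C:8]1C>>CC(=O)O/[CH:5]=[C:8](\C)[CH:3]=[S:7]`.

The step drawn here, read from left to right, is a four-electron ring opening of a 2H-thiete.

Now I compare the two sides, atom by atom. The chain on the right runs C5, C8, C3, S7, and C5 is no longer joined to S7, so S7-C5 breaks. That is the one bond lost. Every bond on the right links atoms that were already linked on the left, so nothing new joins. S7-C3 rises to a double bond. C8-C5 rises to a double bond. C3-C8 drops to a single bond. The ester oxygen stays on C5 and the methyl group stays on C8. C5 is a stereocentre on the left and a doubly bonded carbon on the right. The atoms that matter are S7, C3, C8 and C5, and each of them is a ring atom.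

That is all I can read from the drawing, so I turn to the calculation. Unless the sentence names something else, read every energy as electronic energy at B3LYP-D3(BJ)/def2-SVP in the gas phase and every barrier as measured from the minimum at the reactant end of the path. Also, by bond order is meant the Wiberg bond order in the IAO basis.

The bond to watch is S7-C5. The point at 4% of the stretch of the path in which the bonds change has an electronic energy at B3LYP-D3(BJ)/def2-SVP in the gas phase of 4.5 kcal/mol above the minimum at the reactant end of the path, with 2.00 Å for S7-C5 (bond order 0.89).

Where does the transition state lie? The transition state is reached at 55% of the stretch of the path in which the bonds change.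

Where does S7-C5 reach the middle of its change? S7-C5 has made half of its change by 54% of that stretch.

How far has the bond change come at the saddle point? Judged by how far the bond change has come at the transition state, 51% (under 40% early, over 60% late), the transition state is central; the per cent of the stretch says where it lies on the way, which is another measure.

How high is that saddle point? The climb comes out as a 15.5 kcal/mol barrier at B3LYP-D3(BJ)/def2-SVP in the gas phase, in electronic energy, above the minimum at the reactant end of the path. Beside it stands a 22.2 kcal/mol barrier at ωB97M-V/def2-TZVP//B3LYP-D3(BJ)/def2-SVP in the gas phase, in electronic energy, above the minimum at the reactant end of the path.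

I note the shape as well: the path runs in one stage.

Then I go back to S7-C5, the bond that breaks. The point at 76% of the stretch of the path in which the bonds change has an electronic energy at B3LYP-D3(BJ)/def2-SVP in the gas phase of 11.9 kcal/mol above the minimum at the reactant end of the path, with 2.63 Å for S7-C5 (bond order 0.28).

At 76% of that stretch the path is not yet at its end: the energy there lies 21.5 kcal/mol above the minimum at the product end of the path. Next comes a reaction energy of -9.6 kcal/mol at B3LYP-D3(BJ)/def2-SVP in the gas phase, in electronic energy, between the minima at the two ends of the path. This step's reaction energy is better taken from ωB97M-V/def2-TZVP, which on the same geometries gives -2.1 kcal/mol.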